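Let us start with what the forecaster has on the board, and what it lacks. It has the drawn reactant `C[Si](C)(C)[C@H:5]([CH2:8][CH:4]=[CH2:7])[CH:9]=[CH2:1]`, the drawn product `C[Si](C)(C)/[CH:5]=[CH:9]\[CH2:1][CH2:7][CH:4]=[CH2:8]`, the list of bonds that change, and the word chair for the ring of six reacting atoms. It has no energy, no distance and no bond order from any calculation.

We read the drawing ourselves. C5 carries the trimethylsilyl group, and it is tied to C8 on one side and to C9 on the other. C8-C5 breaks. C7-C1 forms between the two terminal alkene carbons. C4-C8 rises to a double bond and C5-C9 rises to a double bond. C7-C4 drops to a single bond and C9-C1 drops to a single bond. In the product the silyl group and the chain stand cis across the double bond from C5 to C9.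

Now the forecast. The forecaster reasoned that six carbons would share the shifting electrons in one cyclic array, and that no intermediate would appear. It reasoned that the silyl group on C5 could spread out some radical-like character at the breaking end. The breaking bond should therefore be stretched somewhat beyond the forming one at the saddle point, in the forecaster's view. The forecaster argued that the cis product would demand a pseudoaxial silyl group on the chair, and that this placement would cost some energy. It expected the help from silicon and the axial cost to offset each other roughly, so the barrier should stay close to that of the bare diene. Both partial bonds were expected to be about midway in their change, so the forecaster pictured a central transition state.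

We turn to the calculation, geometry before energy. The chair saddle point has a single imaginary frequency of 468i cm-1, and it shows 2.11 Å for C7-C1 and 2.12 Å for C8-C5 at the transition state. For the electronic side we need a convention: the bond orders are of Wiberg's kind, in the IAO basis and the charges are IAO charges, at B3LYP-D3(BJ)/def2-SVP. The calculation gives a bond order of 0.45 for C7-C1 at the transition state and a bond order of 0.46 for C8-C5. On the average, the two forming and breaking bonds have made 50% of their change in bond order on average. As for the course of the path, along the path the bonds change in one stage.

Then the height of the climb, and again a convention comes in front of it: barriers are counted from the reactant at its lowest located minimum; unless something else is named they are given in electronic energy, in the gas phase, at M06-2X/def2-TZVP//B3LYP-D3(BJ)/def2-SVP. The calculation gives a 36.8 kcal/mol barrier in electronic energy above the reactant at its lowest located minimum at M06-2X/def2-TZVP//B3LYP-D3(BJ)/def2-SVP in the gas phase. How far does the choice of functional move that number? The same saddle point gives a barrier in electronic energy above the reactant at its lowest located minimum in the gas phase of 32.4 kcal/mol at B3LYP-D3(BJ)/def2-SVP, 35.7 kcal/mol at B3LYP/6-31G(d), 34.5 kcal/mol at PBE0-D3(BJ)/def2-SVP, 39.2 kcal/mol at ωB97X-D/def2-TZVP and 36.8 kcal/mol at M06-2X/def2-TZVP. For the two ends of the reaction the calculation gives a reaction energy of -0.4 kcal/mol in electronic energy between the separate, relaxed molecules of the two sides at M06-2X/def2-TZVP//B3LYP-D3(BJ)/def2-SVP in the gas phase.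

We go through the guesses one at a time. On the forming bond, the blind forecast of 2.05 Å for C7-C1 at the transition state came out 0.06 Å too short, which counts as a hit. On the breaking bond, the forecast of 2.15 Å for C8-C5 came out 0.03 Å too long, which counts as a hit. On where the saddle point lies along the way, the blind forecast that the transition state would be central holds: the transition state is central. On the energy, the blind forecast of 33.0 kcal/mol for the barrier in electronic energy above the reactant at its lowest located minimum at M06-2X/def2-TZVP//B3LYP-D3(BJ)/def2-SVP in the gas phase came out 3.8 kcal/mol too low.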